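Start at the reactant end, with every bond still as drawn: `C=[C:1](N)[N+:3](=C)/C([O-])=[N:9]/O`. C1 is the inner carbon of an aminovinyl group: it carries a terminal methylene by a double bond, an amino group, and a single bond to N3. N3 is the positively charged nitrogen, doubly bonded to its own methylene and singly bonded to the central carbon. That central carbon also holds the negatively charged oxygen and a double bond to N9, and N9 carries the hydroxyl group.

The product is `C=[C:1](N)[N:9](O)C(=O)[N:3]=C`. Here the aminovinyl group sits on N9, the central carbon has become a carbonyl, its double bond to N9 has dropped to a single bond, and N3 is left as a neutral imine nitrogen. Two bonds are involved: N9-C1 forms and C1-N3 breaks. The carbon simply moves from one nitrogen to the other across the central carbon, so the reacting atoms C1, N3, the central carbon and N9 close a ring of four atoms at the transition state.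

That leaves the questions a chemist wants settled. How high is the climb? Where on the path does the top lie, and how do the two bonds stand there? Do they change together or one after the other?

Two conventions come before any number. For the bonds, bond orders are Wiberg bond orders in the IAO basis. For the energies, unless something else is named, an energy here is an electronic energy at B3LYP-D3(BJ)/def2-SVP in the gas phase, and a barrier is counted from the minimum at the reactant end of the path.

Now follow C1 on its way, watching its distance to each of the two nitrogens. On the position of the top, the transition state comes at 48% of the stretch of the path in which the bonds change. Looking at the molecule at that very place, at 48% of the stretch of the path in which the bonds change the electronic energy at B3LYP-D3(BJ)/def2-SVP in the gas phase is 39.9 kcal/mol above the minimum at the reactant end of the path, with N9-C1 at 2.14 Å (bond order 0.27), C1-N3 at 2.10 Å (0.30).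

The height of the climb is then a barrier in electronic energy above the minimum at the reactant end of the path at B3LYP-D3(BJ)/def2-SVP in the gas phase that comes to 39.9 kcal/mol. A single-point energy on the same geometries gives a barrier in electronic energy above the minimum at the reactant end of the path at ωB97M-V/def2-TZVP//B3LYP-D3(BJ)/def2-SVP in the gas phase that comes to 42.1 kcal/mol.

As for the sequence of the two bond changes, along the path C1-N3 changes before N9-C1. Each bond has its own marker for this: C1-N3 is half changed at 36% of the stretch of the path in which the bonds change, and N9-C1 is half changed at 64% of that stretch.

What remains is the far side of the hill. The things to look at there are whether C1 has settled on N9, what is left of its tie to N3, and where the energy stands relative to the start. In the calculation, at 99% of the stretch of the path in which the bonds change the electronic energy at B3LYP-D3(BJ)/def2-SVP in the gas phase is 2.5 kcal/mol below the minimum at the reactant end of the path, with N9-C1 at 1.50 Å (bond order 0.93), C1-N3 at 2.48 Å (0.02).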